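Start with the drawing itself: `CC[C:6]([C-:9](C#N)[N+:4](C1CC1)=[CH2:7])=[O:2]>>CC[C:6]1=[C:9](C#N)[N:4](C2CC2)[CH2:7][O:2]1`. On the left C9 bears a formal negative charge, and three groups are attached to it: the cyano group, the nitrogen N4 and the acyl carbon C6. N4 bears the formal positive charge. Besides C9 it holds a cyclopropyl group and a double bond to C7, and C7 is a methylene end with two hydrogens. C6 holds an ethyl group and a double bond to O2, and O2 has no other partner in the drawing. As drawn, from left to right, this step is a ring closure of an acyl azomethine ylide to a 4-oxazoline.

The two sides hold the same atoms, so one molecule turns into one molecule. C7-O2 is the new bond, and it closes the ring. In the same step N4-C7 drops to a single bond, C6-O2 drops to a single bond, and C9-C6 rises to a double bond. The formal charges on C9 and N4 are gone on the right. The cyano group stays on C9, the ethyl group on C6 and the cyclopropyl group on N4. C7 keeps its two hydrogens and on the right is bonded to N4 and O2, while O2 is bonded to C6 and C7. The product as drawn holds a five-membered ring with one oxygen and one nitrogen in it.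

The bond to watch along the path is C7-O2. Unless the sentence names something else, read every energy as electronic energy at B3LYP-D3(BJ)/def2-SVP in the gas phase and every barrier as measured from the minimum at the reactant end of the path. Charges are IAO charges and bond orders are Wiberg bond orders in the IAO basis. For the distance between C7 and O2, the point at 1% of the stretch of the path in which the bonds change has an electronic energy at B3LYP-D3(BJ)/def2-SVP in the gas phase of 6.9 kcal/mol above the minimum at the reactant end of the path, with 2.46 Å for C7-O2 (bond order 0.14).

The path has a single stage. Where does the transition state lie? The transition state lies at 47% of the stretch of the path in which the bonds change.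

How high is that saddle point? The calculation gives a barrier of 8.9 kcal/mol at B3LYP-D3(BJ)/def2-SVP in the gas phase, in electronic energy, above the minimum at the reactant end of the path. Beside it stands a barrier of 7.4 kcal/mol at ωB97M-V/def2-TZVP//B3LYP-D3(BJ)/def2-SVP in the gas phase, in electronic energy, above the minimum at the reactant end of the path.

How far has the forming bond come there? Early or late is judged here by the bond order: the forming bond has come 33% of its way at the transition state (early under 40%, late over 60%), which makes it early; the place on the way, in per cent of the stretch, is a second measure.

Back at C7-O2, the point at 51% of the stretch of the path in which the bonds change has an electronic energy at B3LYP-D3(BJ)/def2-SVP in the gas phase of 8.9 kcal/mol above the minimum at the reactant end of the path, with 2.01 Å for C7-O2 (bond order 0.40). At 51% of that stretch the path is not yet at its end: the energy there lies 12.3 kcal/mol above the minimum at the product end of the path. The step comes out with a reaction energy of -3.4 kcal/mol at B3LYP-D3(BJ)/def2-SVP in the gas phase, in electronic energy, between the minima at the two ends of the path.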